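In `CNC(=O)[NH:8][CH:7](C)[CH3:2]` the carbon C7 carries four neighbours: the urea nitrogen N8, the hydrogen H7, the methyl carbon C2 and one further methyl group. N8 in turn is bonded to the carbonyl carbon of the urea, whose other side ends in a methylamino group. The products are `CNC(=O)/[NH+:8]=[C-:7]/C` and methane, `[CH4:2]`. Reading one side against the other, C7-H7 breaks, C7-C2 breaks, and C2-H7 forms, so both groups that leave come off the same carbon and join each other. The three reacting atoms C7, C2 and H7 make up a ring of three atoms at the transition state. C7 is left with two neighbours and is drawn with a negative formal charge next to a positively charged N8.

What would one expect from these structures alone? The forecaster reasoned that the carbon-carbon bond is the weaker of the two leaving connections and would stretch at the outset. It pictured the departing methyl group then swinging toward the hydrogen, so that the transfer of hydrogen would come as a second stage over a single saddle point. Within that transfer the forecaster expected the old bond to hydrogen to lengthen ahead of the contraction of the new one. The forecaster judged the product to be very costly in energy, and it concluded that the transition state should therefore look like the product. The barrier was expected to sit above that costly product.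

To follow the path, two conventions are needed. On the bonds, bond orders are Wiberg bond orders in the IAO basis and charges are IAO charges. On the energies, what follows is electronic energy at B3LYP-D3(BJ)/def2-SVP in the gas phase wherever nothing else is named, with each barrier counted from the minimum at the reactant end of the path.

The place to look near the reactant end is the triangle of C7, C2 and H7, and in particular the distance between the methyl carbon and the hydrogen it is to take up. The calculation gives the following there: 24% into the stretch of the path in which the bonds change, the electronic energy at B3LYP-D3(BJ)/def2-SVP in the gas phase stands at 69.6 kcal/mol above the minimum at the reactant end of the path; C2-H7 is 1.79 Å long (bond order 0.07), C7-H7 is 1.10 Å long (0.86), C7-C2 is 2.22 Å long (0.71).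

Where does the top of the path lie? According to the calculation, the transition state comes at 37% of the stretch of the path in which the bonds change. The climb to it comes out as a barrier of 77.6 kcal/mol in electronic energy above the minimum at the reactant end of the path at B3LYP-D3(BJ)/def2-SVP in the gas phase. On the same geometries the second level gives a barrier of 83.4 kcal/mol in electronic energy above the minimum at the reactant end of the path at ωB97M-V/def2-TZVP//B3LYP-D3(BJ)/def2-SVP in the gas phase. On the height: the blind forecast of 82.0 kcal/mol for the barrier in electronic energy above the minimum at the reactant end of the path at B3LYP-D3(BJ)/def2-SVP in the gas phase came out 4.4 kcal/mol too high. On the place of the saddle point: the blind forecast that the transition state would be late does not hold: judged by how far the bond changes have come, the transition state is early.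

How far has each bond come at that saddle point? The calculation finds that C7-C2 is further along than C2-H7 at the transition state, and that C7-C2 is further along than C7-H7 at the transition state. The points of half change can be set beside this: C7-C2 is half changed at 38% of the stretch of the path in which the bonds change, while C2-H7 is half changed at 43% of that stretch and C7-H7 is half changed at 43% of that stretch. On the sequence of the two bonds to hydrogen: the blind forecast that C7-H7 would change before C2-H7 along the path stays open: the calculation does not settle it. On the number of stages: the forecast that the path would run in two stages does not hold: along the path the bonds change in one stage.

What remains is to see the same triangle toward the product end, where the question is how methane stands relative to C7. The calculation shows that 75% into the stretch of the path in which the bonds change, the electronic energy at B3LYP-D3(BJ)/def2-SVP in the gas phase stands at 62.3 kcal/mol above the minimum at the reactant end of the path; C2-H7 is 1.11 Å long (bond order 0.85), C7-H7 is 1.73 Å long (0.12), C7-C2 is 2.58 Å long (0.10).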